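Notes to self on one step, to be read from the structures forward: `C[C@@H:6]1[CH:9]=[C:8](c2ccc(F)cc2)[CH2:2][N:3]=[N:5]1>>C/[CH:6]=[CH:9]\[C:8](c1ccc(F)cc1)=[CH2:2].[N:3]#[N:5]`.

The forecaster reasoned that dinitrogen would be an extraordinarily stable partner to lose. The step drawn here, read from left to right, is a retro-Diels-Alder loss of dinitrogen from a 3,6-dihydropyridazine to a diene.

Reading the left side round the ring: C6 bears the methyl group and is bonded to N5 and C9, C9 is double-bonded to C8, C8 bears the aryl group with its para fluorine and is bonded to C2, C2 is a methylene carbon bonded to N3, and N3 is double-bonded to N5, which closes the ring. So the reactant is a six-membered ring holding an azo linkage. The right side is two molecules: dinitrogen, and a diene whose four carbons run C6, C9, C8, C2, with the methyl group on C6 and the aryl group still on C8. Bond by bond, C6-N5 and C2-N3 break, N3-N5 rises to a triple bond, C6-C9 and C8-C2 rise to double bonds, and C9-C8 drops to a single bond.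

The forecaster expected the conjugated diene, extended through the aryl group, to add to the pull of dinitrogen and make the step strongly exothermic. That driving force should push the transition state toward the reactant side. The forecaster concluded that the transition state would be early. The substituents should then make the breaking of the two bonds somewhat uneven. A methyl group directly on C6 should stabilize the developing radical or allyl-like character at that carbon. The forecaster inferred that C6-N5 would be the longer breaking bond at the transition state. With the aryl group one atom removed from C2, help at that end should come less directly, through conjugation alone. The forecaster judged that C2-N3 would lag slightly. It reasoned that the aryl group would also lower the barrier by stabilizing the delocalized transition state. It concluded with one figure for the barrier and one length for each breaking bond.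

Now the calculation, geometry before energy. The reactant ring has C6-N5 measuring 1.50 Å at the reactant end of the path and C2-N3 measuring 1.49 Å. Next, the transition state carries a single imaginary frequency of 543i cm-1. The path has a single stage, and along the path C2-N3 and C6-N5 change together. Of the stretching of the two breaking bonds in the imaginary mode, C6-N5 makes up 50%.

Take the methyl-bearing end, where the transition state has C6-N5 measuring 1.84 Å at the transition state. The forecast of 2.15 Å for C6-N5 came out 0.31 Å too long. At the methylene end the transition state has C2-N3 measuring 1.88 Å. The forecast of 2.05 Å for C2-N3 came out 0.17 Å too long. C2-N3 at the transition state, 1.88 Å, is longer than C6-N5, 1.84 Å.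

Bond orders come next. By bond order is meant the Wiberg bond order in the IAO basis, by charge the IAO charge, at B3LYP-D3(BJ)/def2-SVP. For the two breaking bonds, the bond order of C6-N5 at the transition state, 0.56, and that of C2-N3, 0.56, are about the same. In the carbon chain the transition state has C6-C9 with a bond order of 1.26 at the transition state, C8-C2 with a bond order of 1.26 and C9-C8 with a bond order of 1.52. Between the nitrogens it has N3-N5 with a bond order of 2.38.

How far have the breaking bonds come? C6-N5 has made 41% of its change in bond order, and C2-N3 has made 43% of its change in bond order. On average the two breaking bonds stand at 42% of their change in bond order. C2-N3 and C6-N5 are about equally far along at the transition state. On where the transition state sits along the path, the blind forecast that the transition state would be early does not hold: the transition state is central.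

On the nitrogens the reactant end of the path has a charge of -0.10 e on N3 at the reactant end of the path and a charge of -0.10 e on N5. The transition state has a charge of -0.06 e on N3 at the transition state and a charge of -0.07 e on N5.

Last, the energies. Energies are given in electronic energy at ωB97X-D/def2-TZVP//B3LYP-D3(BJ)/def2-SVP in the gas phase, unless something else is named, and a barrier is counted from the reactant at its lowest located minimum. The overall step has a reaction energy in electronic energy between the separate, relaxed molecules of the two sides at ωB97X-D/def2-TZVP//B3LYP-D3(BJ)/def2-SVP in the gas phase that comes to -32.0 kcal/mol. The way there crosses a barrier of 18.7 kcal/mol in electronic energy above the reactant at its lowest located minimum at ωB97X-D/def2-TZVP//B3LYP-D3(BJ)/def2-SVP in the gas phase. The blind forecast of 32.0 kcal/mol for the barrier in electronic energy above the reactant at its lowest located minimum at ωB97X-D/def2-TZVP//B3LYP-D3(BJ)/def2-SVP in the gas phase came out 13.3 kcal/mol too high.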